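`CCC(=O)[N-:3][N+:5](C)=[CH2:2].c1cc([C:7]#[CH:1])co1>>CCC(=O)[N:3]1[N:5](C)[CH2:2][C:7](c2ccoc2)=[CH:1]1`

`CCC(=O)[N-:3][N+:5](C)=[CH2:2].N#CC[C:7]#[CH:1]>>CCC(=O)[N:3]1[N:5](C)[CH2:2][C:7](CC#N)=[CH:1]1`

Each of the two reactions drawn here, read from left to right, is a 1,3-dipolar cycloaddition of an azomethine imine to an alkyne.

The single change between the two structures is the group on C7, one of the two alkyne carbons. The 3-furyl member has a furan ring there, bonded to C7 through a ring carbon that stands one atom away from the ring oxygen. The cyanomethyl member has a methylene carbon there, and that carbon carries a cyano group, one atom away from C7. The other alkyne carbon, C1, carries a hydrogen in both members.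

The partner of each alkyne is one and the same azomethine imine. Its C2 is a methylene end, double-bonded to N5, which carries a methyl group and the formal positive charge. N5 is bonded to N3, which carries a propanoyl group and the formal negative charge.

Two bonds form in both reactions: C2-C7 and N3-C1. C2-N5 drops to a single bond, and the triple bond C7-C1 becomes a double bond. The changed group sits directly on C7, an atom that gains a bond.

Each product is a neutral five-membered ring with two neighbouring nitrogens and one carbon-carbon double bond. In it, C2 is a ring methylene between N5 and C7, and C7 keeps its 3-furyl or cyanomethyl group and is double-bonded to C1, which is bonded to N3.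

The numbers compared are electronic energies in the gas phase; the geometries come from B3LYP-D3(BJ)/def2-SVP for both levels; at 1.0 kcal/mol or less a gap counts as too close to call; for either member a barrier is the height above the separated molecules.

For the 3-furyl member the barrier at B3LYP/def2-SVP is 18.2 kcal/mol, for the cyanomethyl member it is 15.7 kcal/mol; the cyanomethyl member's is the lower by 2.5 kcal/mol.

At B3LYP-D3(BJ)/def2-SVP the barrier is 9.6 kcal/mol for the 3-furyl member and 6.8 kcal/mol for the cyanomethyl member; the cyanomethyl member's is the lower by 2.8 kcal/mol.

The 3-furyl member's barrier moves by -8.6 kcal/mol from B3LYP/def2-SVP to B3LYP-D3(BJ)/def2-SVP, the cyanomethyl member's by -8.9 kcal/mol; the gap, the cyanomethyl member's barrier less the 3-furyl member's, goes from -2.5 kcal/mol to -2.8 kcal/mol: a move of 0.3 kcal/mol.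

Over 147 counted pairs, made of 168 reactions of this class, the same change of level moves a barrier by 8.2 kcal/mol in the median and a pair's gap by 0.5 kcal/mol, sizes without sign; eight of ten gaps move by 0.9 kcal/mol or less; of the 104 pairs with a called gap at B3LYP/def2-SVP the order is the same at B3LYP-D3(BJ)/def2-SVP for 94, the other way round for none and too close to call for 10; the class's count takes in this pair too.

As for a further pair of this class, the estimate of the gap at B3LYP-D3(BJ)/def2-SVP is the gap at B3LYP/def2-SVP, to within 0.9 kcal/mol in eight cases of ten; against a gap's 0.5 kcal/mol, a barrier's own median move is 8.2 kcal/mol: twice as much or more; the 0.9 kcal/mol comes from the spread of the gaps' moves and says nothing of the error of either level.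

With 0.3 kcal/mol, the move of this pair's gap lies within the allowance of 0.9 kcal/mol; the pair's order holds: the cyanomethyl member has the lower barrier at B3LYP/def2-SVP and at B3LYP-D3(BJ)/def2-SVP.

How often such an estimate holds was counted on some computed cases of the class; for further cases it may hold less often.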